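Start with the drawing. In `N#CC[N:2]=[N+:3]=[N-:5]` the cyanomethyl group sits on N2, N3 stands in the middle of the nitrogen chain, and N5 is the free end. In `[CH2:7]=[CH:1][Se]C` the methylselanyl group sits on C1, and C7 is the methylene end of the double bond. N2 and N5 are the two ends of the azide, and C1 and C7 are the two ends of the alkene, so there are two ways to pair them.

The substituted carbon at substituted nitrogen path is one: N2-C1 forms and N5-C7 forms. Written out, that is `N#CC[N:2]=[N+:3]=[N-:5].C[Se][CH:1]=[CH2:7]>>C[Se][C@H:1]1[N:2](CC#N)[N:3]=[N:5][CH2:7]1`, and the product is `C[Se][C@@H:1]1[CH2:7][N:5]=[N:3][N:2]1CC#N`. The substituted carbon at terminal nitrogen path is the other: N2-C7 forms and N5-C1 forms. Written out, that is `N#CC[N:2]=[N+:3]=[N-:5].C[Se][CH:1]=[CH2:7]>>C[Se][C@@H:1]1[N:5]=[N:3][N:2](CC#N)[CH2:7]1`, and the product is `C[Se][C@H:1]1[CH2:7][N:2](CC#N)[N:3]=[N:5]1`. On both paths C1-C7 drops to a single bond and N2-N3 drops to a single bond. At each transition state the reacting atoms form a ring of five atoms.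

From the structures one would expect the cyano group near N2 to make the azide somewhat electron-poor. The selenium lone pair should push electron density onto C7. The forecaster reasoned that C7 would be the nucleophilic end of the alkene and that N5 would be the electrophilic end of the azide. The forecaster argued that C7 should join N5 and that C1 should join N2. The other pairing should mismatch both charge and orbital coefficients. The forecaster expected that the substituted carbon at substituted nitrogen path would have the lower barrier. The forecaster also guessed a figure for the gap between the two barriers.

For these notes, the level is ωB97M-V/def2-TZVP//B3LYP-D3(BJ)/def2-SVP in the gas phase and the energies are given in electronic energy, unless something else is named; a barrier is counted from the separated molecules. On the order of the two barriers, the blind forecast that the substituted carbon at substituted nitrogen path would have the lower barrier holds: the barrier in electronic energy above the separated molecules at ωB97M-V/def2-TZVP//B3LYP-D3(BJ)/def2-SVP in the gas phase on the substituted carbon at terminal nitrogen path, 19.7 kcal/mol, is higher than that on the substituted carbon at substituted nitrogen path, 17.3 kcal/mol. The blind forecast of 2.5 kcal/mol for the gap by which the substituted carbon at substituted nitrogen path would lie below the other, both barriers taken in electronic energy above the separated molecules at ωB97M-V/def2-TZVP//B3LYP-D3(BJ)/def2-SVP in the gas phase, came out 0.1 kcal/mol too large, which counts as a hit.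

Setting the two paths side by side, the substituted carbon at substituted nitrogen path is favoured over the substituted carbon at terminal nitrogen path, of the paths computed. The barrier in electronic energy above the separated molecules at ωB97M-V/def2-TZVP//B3LYP-D3(BJ)/def2-SVP in the gas phase of the substituted carbon at substituted nitrogen path lies 2.4 kcal/mol below that of the substituted carbon at terminal nitrogen path.

Now the transition states themselves: how far have the new bonds come? By bond order is meant the Wiberg bond order in the IAO basis, by charge the IAO charge, at B3LYP-D3(BJ)/def2-SVP. The transition state is early in both paths. On one side, N2-C1 has made 28% of its change in bond order at the transition state of the substituted carbon at substituted nitrogen path, and N5-C7 has made 39% of its change in bond order. On the other side, N2-C7 has made 35% of its change in bond order at the transition state of the substituted carbon at terminal nitrogen path, and N5-C1 has made 33% of its change in bond order. At the transition state of the substituted carbon at terminal nitrogen path, N2-C7 and N5-C1 are about equally far along.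

Next, the charges on the reacting atoms at those saddle points. For the substituted nitrogen, the charge on N2 at the transition state of the substituted carbon at substituted nitrogen path, -0.23 e, is more negative than that at the transition state of the substituted carbon at terminal nitrogen path, -0.20 e. For the terminal nitrogen, the charge on N5 at the transition state of the substituted carbon at terminal nitrogen path, -0.15 e, and that at the transition state of the substituted carbon at substituted nitrogen path, -0.14 e, are about the same. The two alkene carbons on the substituted carbon at substituted nitrogen path carry a charge of -0.24 e on C1 at the transition state of the substituted carbon at substituted nitrogen path and a charge of -0.29 e on C7. The same two carbons on the substituted carbon at terminal nitrogen path carry a charge of -0.28 e on C1 at the transition state of the substituted carbon at terminal nitrogen path and a charge of -0.25 e on C7.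

Then the product end of the step, with the two rings drawn above: the reaction energy in electronic energy between the separate, relaxed molecules of the two sides at ωB97M-V/def2-TZVP//B3LYP-D3(BJ)/def2-SVP in the gas phase on the substituted carbon at terminal nitrogen path, -33.1 kcal/mol, and that on the substituted carbon at substituted nitrogen path, -33.7 kcal/mol, are about the same.

To close these notes, the barrier in electronic energy above the separated molecules at B3LYP-D3(BJ)/def2-SVP in the gas phase on the substituted carbon at terminal nitrogen path, 13.7 kcal/mol, is higher than that on the substituted carbon at substituted nitrogen path, 10.2 kcal/mol.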